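The bonds to make and break, in `C[C:8]1(C)[O:5][CH:3]=[C:1]1Oc1ccccc1>>C[C:8](C)=[C:1](Oc1ccccc1)[CH:3]=[O:5]`, come down to O5-C8, which breaks; no pair of atoms that were apart becomes bonded. The reactant is a four-membered ring of one oxygen and three carbons, with a carbon-carbon double bond inside the ring. O5 is bonded to C8 and to C3. C3 bears one hydrogen and is double-bonded to C1. C1 bears a phenoxy group and closes the ring to C8, which carries two methyl groups and is the one saturated carbon of the ring. The phenoxy group is attached to C1 through its own oxygen, and that oxygen links the four-membered ring to a benzene ring. As the ring opens, O5-C3 rises to a double bond, C1-C8 rises to a double bond, and C3-C1 drops to a single bond. The product is an open-chain unsaturated aldehyde, with C3 the carbonyl carbon and C8 an alkene carbon that bears no oxygen.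

For this reaction's class there is a card (the numbers of one class's reactions, counted together), made from 58 reactions that we computed ourselves; as drawn, each is a four-electron ring opening of a 2H-oxete; these reactions all start from 2H-oxete, 3-methyl-2H-oxete, or a 2,2-dimethyl-2H-oxete with a group at position 3. Energies are electronic energies at ωB97M-V/def2-TZVP//B3LYP-D3(BJ)/def2-SVP in the gas phase; a barrier counts from the minimum at the reactant end of the path. From 25.6 kcal/mol to 30.1 kcal/mol run the middle eight tenths of the card's barriers; the median of all is 27.9 kcal/mol. For a member left out, the estimate by the others' median lies 1.4 kcal/mol from its calculated barrier on the mean; it comes within two kcal/mol for 76% of the members. The estimate for this reaction is 27.9 kcal/mol: the median of the members beside it. This reaction's calculated barrier is 28.6 kcal/mol. This reaction's barrier falls inside the span of eight of ten of the card's barriers. At 0.7 kcal/mol too low, the estimate's miss is smaller than the card's mean error of 1.4 kcal/mol. At the saddle point, the card has O5-C8 between 2.06 Å and 2.12 Å in eight of ten reactions and estimates 2.09 Å; calculated: 2.05 Å.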